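What the forecaster could see was the drawing of the reaction, `C[Si:7](C)(C)[CH2:5][C:6](CC1CC1)=[O:8]>>C[Si:7](C)(C)[O:8][C:6](CC1CC1)=[CH2:5]`, along with the bonds that change; what it could not see was any number from the calculation. As drawn, from left to right, this step is a 1,3-shift of a silyl group from carbon to oxygen. Reading the left side as a bench chemist would, the silicon Si7 carries three methyl groups and is bonded to the methylene carbon C5. C5 is bonded to the carbonyl carbon C6, and C6 carries the oxygen O8 and the cyclopropylmethyl group. On the right side Si7 is bonded to O8, so the Si7-C5 bond breaks and the Si7-O8 bond forms. C5-C6 rises to a double bond and C6-O8 drops to a single bond.

The forecaster pictured silicon swinging across from C5 to O8 with no fragment ever coming free. It reasoned that silicon would take on a fifth neighbour for a moment, and that its three methyl groups would keep it comfortable there. The forecaster argued that the bridging arrangement would force both partial bonds to be substantially formed at once. It concluded that the transition state should be central. From that arrangement one would expect the silicon-carbon bond to be stretched beyond its normal length, and the silicon-oxygen bond should still be longer than in the product. The forecaster judged that a migrating silicon with no catalyst would make an energetically demanding transition state, and it thought the barrier would reflect that.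

Take the bond that breaks. The calculation starts from an Si7-C5 distance of 1.92 Å at the reactant end of the path. Next comes an Si7-C5 distance of 2.30 Å at the transition state, and the forecast of 2.25 Å for Si7-C5 came out 0.05 Å too short, which counts as a hit. On the oxygen side the path closes with an Si7-O8 distance of 1.70 Å at the product end of the path. Set beside that stands an Si7-O8 distance of 1.99 Å at the transition state; the forecast of 2.00 Å for Si7-O8 came out 0.01 Å too long, which counts as a hit. The saddle point carries a single imaginary frequency of 427i cm-1. Of the stretching of the two forming and breaking bonds in the imaginary mode, Si7-C5 makes up 69%.

How far along are the bonds? Bond orders are Wiberg bond orders in the IAO basis and charges are IAO charges, at B3LYP-D3(BJ)/def2-SVP. For the two bonds to silicon, the optimised structure has Si7-O8 with a bond order of 0.39 at the transition state and Si7-C5 with a bond order of 0.36. The carbon and oxygen framework between them shows C5-C6 with a bond order of 1.39 and C6-O8 with a bond order of 1.36. Si7-O8 has made 52% of its change in bond order, and Si7-C5 has made 56% of its change in bond order. The two forming and breaking bonds have made 54% of their change in bond order on average, with a synchronicity of 0.96 at the transition state. Si7-C5 and Si7-O8 are about equally far along at the transition state. On the placing of the saddle point along the path, the blind forecast that the transition state would be central holds: the transition state is central. Along the path the bonds change in one stage.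

A chemist will also want to see the charges on the atoms involved. The calculation has Si7 with a charge of 1.12 e at the reactant end of the path and O8 with a charge of -0.43 e. Next come Si7 with a charge of 1.20 e at the transition state and O8 with a charge of -0.52 e.

That leaves the energy. The level is ωB97M-V/def2-TZVP//B3LYP-D3(BJ)/def2-SVP in the gas phase and the energies are given in electronic energy, unless something else is named; a barrier is counted from the reactant at its lowest located minimum. The balance of the step is a reaction energy of -9.6 kcal/mol in electronic energy between the separate, relaxed molecules of the two sides at ωB97M-V/def2-TZVP//B3LYP-D3(BJ)/def2-SVP in the gas phase. The climb comes out as a 30.9 kcal/mol barrier in electronic energy above the reactant at its lowest located minimum at ωB97M-V/def2-TZVP//B3LYP-D3(BJ)/def2-SVP in the gas phase, and the blind forecast of 33.0 kcal/mol for the barrier in electronic energy above the reactant at its lowest located minimum at ωB97M-V/def2-TZVP//B3LYP-D3(BJ)/def2-SVP in the gas phase came out 2.1 kcal/mol too high.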